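On the left of `CN(C)[C:2](=[CH2:6])[CH2:3][N+:1](C)(C)[O-:9]>>CN(C)[C:2]([CH2:6][O:9][N:1](C)C)=[CH2:3]`, a dimethylamino group sits on C2 and two methyl groups sit on N1, and C2 stands between the two methylene carbons C3 and C6.

The step drawn here, read from left to right, is a [2,3]-Meisenheimer rearrangement of an allylic amine oxide.

What is each molecule? The reactant is an overall neutral amine oxide, with a formal plus charge on N1 and a formal minus charge on O9. N1 is attached to the carbon chain through C3, and the double bond of that chain lies between C2 and C6. With the dimethylamino group on C2, this alkene is also an enamine. The product is an uncharged hydroxylamine ether: O9 stands between N1 and C6, and neither atom carries a formal charge.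

Which bonds are new, and which are gone? C6-O9 is new on the product side, and it joins the oxygen to the methylene carbon that is doubly bound in the reactant. C3-N1 breaks, and the nitrogen is then linked to the carbon chain only through the oxygen.

What happens between the three carbons? C2-C3 rises to a double bond, and C6-C2 drops to a single bond. C3 is the terminal methylene of the alkene on the product side.

A single level serves throughout, B3LYP-D3(BJ)/def2-SVP in the gas phase, for geometries and harmonic frequencies too; throughout this class one molecule becomes another; both reaction energies are differences between the reactant and the product, each at its lowest located minimum, product side less reactant side; free energies are for ideal gases at 298.15 K, each species at 1 atm; the entropy term of a correction is minus that temperature times the change of entropy, so a loss of entropy gives it a plus sign.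

The correction of this step is -1.3 kcal/mol: its reaction energy is -16.6 kcal/mol in electronic energy and -17.9 kcal/mol in free energy.

The entropy term alone comes to -0.9 kcal/mol: as many molecules leave as entered, and what changes is mostly vibration; the remaining -0.4 kcal/mol of the correction comes from zero-point energy and thermal enthalpy.

Whatever the class, over 17,607 computed steps in which one molecule becomes another, the largest with 26 non-hydrogen atoms, the median of the corrections is +0.1 kcal/mol and four in five fall between -1.6 kcal/mol and +3.1 kcal/mol; so the rule by the count of molecules reads, for a step of no known class: its electronic reaction energy unchanged, with 3.0 kcal/mol as the margin.

In this class by itself 91 steps are counted: a median correction of -1.8 kcal/mol, with four in five from -2.5 kcal/mol to -1.0 kcal/mol; this step lies inside that range.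

The class's rule gives a further step's reaction energy in free energy as its electronic reaction energy less 1.8 kcal/mol, and its margin is 0.8 kcal/mol, and at least four in five of the counted corrections lie that near the median; the margins told here describe the correction's spread, not the reaction energy's accuracy.

On this step the rule by the count of molecules adds nothing: -16.6 kcal/mol against -17.9 kcal/mol computed, 1.3 kcal/mol apart, inside the count's margin of 3.0 kcal/mol.

The class's rule, worked likewise: -16.6 kcal/mol less 1.8 kcal/mol gives -18.4 kcal/mol, and that lies 0.5 kcal/mol from the computed -17.9 kcal/mol, inside the class's margin of 0.8 kcal/mol; the nearer estimate is the class's.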